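`C[N-:6][N+:9]#[C:3]C(F)(F)F.C[Si](C)(C)O[CH:1]=[CH2:8]`

Substituents sit directly on the reacting atoms of both molecules. In the first reactant a chain of three atoms, N6, N9 and C3, holds the reacting ends. N6 bears a methyl group and a formal negative charge; N9 bears a formal positive charge, has no substituent and is bonded only to N6 and C3; the link from N9 to C3 is a triple bond, and C3 carries a trifluoromethyl group. In the second reactant C1 and C8 are joined by a double bond. C1 bears one hydrogen and an oxygen that leads on to a trimethylsilyl group, while C8 is a methylene end with two hydrogens. The step as drawn is `C[N-:6][N+:9]#[C:3]C(F)(F)F.C[Si](C)(C)O[CH:1]=[CH2:8]>>C[Si](C)(C)O[C@H:1]1[C:3](C(F)(F)F)=[N:9][N:6](C)[CH2:8]1`. As drawn, from left to right, this step is a 1,3-dipolar cycloaddition of a nitrile imine to an alkene.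

Setting the two sides against each other gives the bond changes. Two bonds form, C3-C1 and N6-C8. C3 and C1, the first pair that must join, each carry one of the larger substituents, whereas N6, with its methyl group, meets C8, which carries only hydrogens. The product as drawn holds a ring of five atoms. Its ring runs from C1 to C3, N9, N6, C8 and back to C1. C1-C8 drops to a single bond, and the link C3-N9, a triple bond in the reactant, is drawn as a double bond in the product. N6-N9 is drawn single on both sides. The formal charges on N6 and N9 are gone in the product as drawn, and C1 is now a stereocentre, drawn with one defined configuration.

Along the path the bonds change in one stage. What follows is electronic energy at B3LYP-D3(BJ)/def2-SVP in the gas phase, with each barrier counted from the complex of the two partners, wherever nothing else is named. The bond orders are of Wiberg's kind, in the IAO basis and the charges are IAO charges.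

The atoms to watch are the pairs that must join, C3 with C1 and N6 with C8. 1% into the stretch of the path in which the bonds change, the electronic energy at B3LYP-D3(BJ)/def2-SVP in the gas phase stands at 8.8 kcal/mol above the complex of the two partners; C3-C1 is 2.60 Å long (bond order 0.06), N6-C8 is 2.84 Å long (0.04).

Where does the transition state lie? The transition state is reached at 31% of the stretch of the path in which the bonds change. How high does that point stand? The calculation gives a barrier that comes to 12.8 kcal/mol in electronic energy above the complex of the two partners at B3LYP-D3(BJ)/def2-SVP in the gas phase. Beside it stands a barrier that comes to 15.5 kcal/mol in electronic energy above the complex of the two partners at ωB97M-V/def2-TZVP//B3LYP-D3(BJ)/def2-SVP in the gas phase.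

Again the pairs C3 with C1 and N6 with C8 are the ones to look at. 31% into the stretch of the path in which the bonds change, the electronic energy at B3LYP-D3(BJ)/def2-SVP in the gas phase stands at 12.8 kcal/mol above the complex of the two partners; C3-C1 is 2.25 Å long (bond order 0.26), N6-C8 is 2.52 Å long (0.21).

The point at 31% of that stretch is not the path's end: its energy stands 70.7 kcal/mol above the minimum at the product end of the path. The step overall comes with a reaction energy of -57.9 kcal/mol in electronic energy between the minima at the two ends of the path at B3LYP-D3(BJ)/def2-SVP in the gas phase.

How far have the bond changes come at the transition state? Judged by how far the bond changes have come at the transition state, 24% on average (under 40% early, over 60% late), the transition state is early; the per cent of the stretch says where it lies on the way, which is another measure.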